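Notes on the bromo nitrile oxide step, for later. Start with what hangs on the reacting atoms. In `Br[C:5]#[N+:3][O-:2]` the chain is short: a bromine sits on C5, C5 is triple-bonded to N3, and N3 carries O2. As drawn, N3 has a formal plus charge and O2 a formal minus charge, and this partner has no other substituent. In `COC(=O)[C:9](OC(C)=O)=[CH2:7]` the double bond runs between C7 and C9. C7 is a bare methylene end with two hydrogens. C9 has no hydrogen and carries two groups: an acetoxy group, attached through its oxygen, and a methyl ester, attached through its carbonyl carbon. Neither group has an atom among the five labelled ones, and both appear unchanged on the product side.

The product is `COC(=O)[C@@:9]1(OC(C)=O)[O:2][N:3]=[C:5](Br)[CH2:7]1`. What has to happen to get there? Two bonds form: C5-C7 and O2-C9. So the carbon end of the nitrile oxide bonds to the methylene end of the other partner, and the oxygen end bonds to the carbon that bears both groups. C7-C9 drops to a single bond. C5-N3 goes from triple to double as drawn. C5 keeps its bromine, and N3 keeps O2, with neither N3 nor O2 showing a formal charge any more.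

The product has a five-membered ring, which runs O2, N3, C5, C7, C9 and back to O2. C7 is now a ring methylene between C5 and C9. C9 is a stereocentre bearing O2, C7, the acetoxy group and the ester, and the drawing gives one configuration. Both new bonds belong to the same step. At the transition state the reacting atoms form a ring of five atoms, and the methyl ester's carbonyl group is s-cis to the reacting C7-C9 double bond.

Each number in a solvent rests on single points at the gas-phase geometries, in electronic energy at B3LYP-D3(BJ)/def2-SVP, and is set against the gas phase; the barrier is counted from the complex of the two partners; up to 0.5 kcal/mol counts as about the same.

For this saddle point the calculation finds a barrier of 11.1 kcal/mol in the gas phase.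

In acetonitrile the conductor-like model leaves the barrier unchanged to the tenth of a kcal/mol and SMD lowers it by 0.6 kcal/mol: the first counts as about the same as in the gas phase.

In toluene the conductor-like model leaves the barrier unchanged to the tenth of a kcal/mol and SMD lowers it by 0.5 kcal/mol: both count as about the same as in the gas phase.

In the conductor-like model the barrier comes out about the same in acetonitrile and in toluene: 0.0 kcal/mol apart.

The charges are IAO charges.

The labelled atoms are O2, N3 and C5 of the nitrile oxide and C7 and C9 of the other partner's double bond; C5-C7 and O2-C9 form at them, C7-C9 drops to a single bond, and C5-N3 goes from triple to double as drawn.

The labelled atoms bear 0.17 e less charge, whatever its sign, at the transition state than at the reactant end of the path.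

Of every 100 steps computed alike whose labelled atoms bear over 0.10 e less charge, signs aside, at the transition state, acetonitrile in the conductor-like model lowers the barrier in 31, leaves it about the same in 36 and raises it in 33: this step is one of the 36 with about the same barrier; in SMD acetonitrile lowers this step's barrier.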